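What does this step do to its atoms, bond by bond, and what does a further step of its class call for?

Start with the groups that the drawing puts on the reacting atoms: `C[S@:8](=O)[O:7][CH2:6][C:1](c1ncco1)=[CH2:3]>>C[S@@:8](=O)([CH2:3][C:1](c1ncco1)=[CH2:6])=[O:7]`. As drawn, from left to right, this step is a [2,3] rearrangement of an allyl sulfinate to an allyl sulfone.

On the left stands the sulfinate. S8 carries a methyl group, a doubly bonded oxygen and O7, which is singly bonded to S8 and joins it to the methylene carbon C6. C6 is bonded to C1, and C1 bears an oxazole ring, attached through the ring carbon between the ring nitrogen and the ring oxygen. C1 is also doubly bonded to C3, a terminal methylene carbon. On the right stands the sulfone, in which S8 has four neighbours: the methyl group, two doubly bonded oxygens, one of them O7, and C3. The new bond is C3-S8, which joins the sulfur to the former alkene end. The bond that is gone is C6-O7. C3-C1 drops to a single bond, C1-C6 rises to a double bond, and O7-S8 rises to a double bond. In the product, C6 is the terminal methylene carbon on C1, and C3 is a methylene carbon between C1 and S8.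

The geometries come from B3LYP-D3(BJ)/def2-SVP and stay the same at both levels; reaction energies are differences between the reactant and the product, each at its lowest located minimum; the energies are electronic, in the gas phase. This step's reaction energy reads 1.3 kcal/mol at B3LYP-D3(BJ)/def2-SVP and -14.1 kcal/mol at ωB97M-V/def2-TZVP; that is a shift of -15.4 kcal/mol; the two levels give the reaction energy opposite signs. Among the 97 steps counted for this class, the median shift is -14.6 kcal/mol, with eight of ten between -15.5 kcal/mol and -13.5 kcal/mol; among those counted, this step lies inside that span. For a further step of this class, take 14.6 kcal/mol off its reaction energy at B3LYP-D3(BJ)/def2-SVP to estimate the one at ωB97M-V/def2-TZVP, usually to within 1.1 kcal/mol, that span's farthest reach from its median; the margin is on the shift between the two levels alone, not on how accurate either level is. Applied to this step, the rule turns 1.3 kcal/mol into -13.3 kcal/mol (less 14.6 kcal/mol), against -14.1 kcal/mol at ωB97M-V/def2-TZVP, 0.8 kcal/mol away, inside the margin.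

How often such an estimate holds was counted on some computed cases of the class; for further cases it may hold less often.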